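`C[N:1]([CH2:7][CH:3]=[CH2:6])[C:4](c1ccccn1)=[CH2:8]`

In both substrates C4 carries a ring and sits between N1 and the methylene end C8, and N1 also bears a methyl group and an allyl chain running from C7 through C3 to C6. The 2-pyridyl member is `[CH2:6]=[CH:3][CH2:7][N:1](C)[C:4](=[CH2:8])c1ccccn1`, the 2-furyl member is `[CH2:6]=[CH:3][CH2:7][N:1](C)[C:4](=[CH2:8])c1ccco1`, and the ring on C4 is the only difference between them. The labelled step of the 2-pyridyl member is `C[N:1]([CH2:7][CH:3]=[CH2:6])[C:4](c1ccccn1)=[CH2:8]>>C/[N:1]=[C:4](\c1ccccn1)[CH2:8][CH2:6][CH:3]=[CH2:7]`. Across the six atoms N1, C4, C8, C6, C3 and C7, the bond C8-C6 forms and N1-C7 breaks. C4-N1 rises to a double bond and C8-C4 drops to a single bond, while C7-C3 rises to a double bond and C3-C6 drops to a single bond. The varied group therefore stands directly on an atom of the array: C4 keeps its three neighbours, and two of them, N1 and C8, are atoms whose bonds change.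

What should a ring in that position do? The forecaster reasoned that a 2-furyl ring would release electrons and raise the density at C8. It reasoned that a 2-pyridyl ring would draw the nitrogen lone pair through C4 and lower the energy of the reactant, but that premise is mistaken: the N1 lone pair spreads onto C8, not into the cross-conjugated ring. That ring was expected to make C8 a weaker nucleophile at the transition state. The forecaster concluded that both effects would give the 2-furyl member the lower barrier, and that the gap between the members would be real.

Now the barriers. Unless something else is named, an energy here is an electronic energy at ωB97M-V/def2-TZVP on geometries from B3LYP-D3(BJ)/def2-SVP in the gas phase, and a barrier is counted from the reactant at its lowest located minimum. The blind forecast that the 2-furyl member would have the lower barrier does not hold: the barrier in electronic energy above the reactant at its lowest located minimum at ωB97M-V/def2-TZVP//B3LYP-D3(BJ)/def2-SVP in the gas phase for the 2-pyridyl member, 38.5 kcal/mol, is lower than that for the 2-furyl member, 41.5 kcal/mol. In the calculation, the barrier in electronic energy above the reactant at its lowest located minimum at ωB97M-V/def2-TZVP//B3LYP-D3(BJ)/def2-SVP in the gas phase of the 2-furyl member lies 3.0 kcal/mol above that of the 2-pyridyl member. For the gap between the two, the blind forecast of 1.5 kcal/mol for the gap by which the 2-furyl member would lie below the other, both barriers taken in electronic energy above the reactant at its lowest located minimum at ωB97M-V/def2-TZVP//B3LYP-D3(BJ)/def2-SVP in the gas phase, came out 4.5 kcal/mol too large.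

Each member's transition state comes next. The calculation finds a chair for each member, with six reacting atoms in its ring. The charges are IAO charges and the bond orders are of Wiberg's kind, in the IAO basis, at B3LYP-D3(BJ)/def2-SVP. C8 and N1 are both bonded to C4, the carrier of the ring. The bond that forms at C8 is the one to take up now. C8-C6 at the transition state of the 2-furyl member, 1.90 Å, is shorter than that bond at the transition state of the 2-pyridyl member, 2.14 Å. At the other end of the array stands the bond that breaks at N1, and there N1-C7 at the transition state of the 2-pyridyl member, 1.94 Å, is longer than that bond at the transition state of the 2-furyl member, 1.65 Å. How evenly do the two bonds change? At the transition state of the 2-pyridyl member, N1-C7 and C8-C6 are about equally far along, while C8-C6 is further along than N1-C7 at the transition state of the 2-furyl member. On the position along the path, the transition state is central in both members.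

The atoms of the breaking bond carry charges that can be set side by side. On the nitrogen, the charge on N1 at the transition state of the 2-furyl member, -0.21 e, is more positive than that at the transition state of the 2-pyridyl member, -0.26 e, and on the carbon of that bond, the charge on C7 at the transition state of the 2-furyl member, -0.16 e, is more positive than that at the transition state of the 2-pyridyl member, -0.19 e. At the two carbons of the new bond, the two members are about the same in the charge on C8 and the charge on C6, all at the transition state. Where the step ends, the reaction energy in electronic energy between the separate, relaxed molecules of the two sides at ωB97M-V/def2-TZVP//B3LYP-D3(BJ)/def2-SVP in the gas phase for the 2-pyridyl member, -6.6 kcal/mol, and that for the 2-furyl member, -6.9 kcal/mol, are about the same.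

How does the C8-C6 distance at the transition state go with the barrier?

In this pair the lower barrier in electronic energy above the reactant at its lowest located minimum at ωB97M-V/def2-TZVP//B3LYP-D3(BJ)/def2-SVP in the gas phase goes with the longer C8-C6 distance at the transition state.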